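This case opens on the frontier orbital energies of two molecules: partner A is `CC(=O)/[C:6](C)=[S+:3]/[O-:9]`, which bears S3, C6 and O9, and partner B is `[CH:5]#[C:2]CC(F)F`, which bears C2 and C5. The setting, unless another is named: electronic energy, ωB97M-V/def2-TZVP//B3LYP-D3(BJ)/def2-SVP, the gas phase, with a barrier measured from the separated molecules. Partner A has the HOMO of partner A at -7.3 eV at B3LYP-D3(BJ)/def2-SVP and the LUMO of partner A at -3.1 eV at B3LYP-D3(BJ)/def2-SVP. Partner B has the HOMO of partner B at -7.8 eV at B3LYP-D3(BJ)/def2-SVP and the LUMO of partner B at 0.7 eV at B3LYP-D3(BJ)/def2-SVP. Which occupied orbital faces which empty one across the narrower gap? The gap from the HOMO of partner B to the LUMO of partner A at B3LYP-D3(BJ)/def2-SVP, 4.6 eV, is smaller than the gap from the HOMO of partner A to the LUMO of partner B at B3LYP-D3(BJ)/def2-SVP, 7.9 eV.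

The step itself is drawn as `CC(=O)/[C:6](C)=[S+:3]/[O-:9].FC(F)C[C:2]#[CH:5]>>CC(=O)[C@:6]1(C)[S:3][O:9][C:2](CC(F)F)=[CH:5]1`. The step drawn here, read from left to right, is a 1,3-dipolar cycloaddition of a sulfine (a thiocarbonyl oxide) to an alkyne. This sulfine has two forms, and this step starts from the one with the larger group on carbon across from the oxygen; its barrier and reaction energy count from that form alone.

C6 carries a methyl group and an acetyl group and is doubly bonded to S3, which holds O9. C5 bears a hydrogen and is triply bonded to C2, which carries the difluoroethyl chain. Two bonds form, C6-C5 and O9-C2, so a ring of five atoms closes, made up of C6, S3, O9, C2 and C5. C6-S3 drops to a single bond, and C5-C2 ends as a double bond. How long are the new bonds at the saddle point, how far has each come, and how many stages does the path have?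

The optimised transition state, with a single imaginary frequency of 439i cm-1, has lengths of 2.13 Å for C6-C5 and 2.25 Å for O9-C2 at the transition state. Charges are IAO charges and bond orders are Wiberg bond orders in the IAO basis, at B3LYP-D3(BJ)/def2-SVP. The two new contacts appear as C6-C5 with a bond order of 0.38 at the transition state and O9-C2 with a bond order of 0.26. In terms of progress, the two forming bonds have made 31% of their change in bond order on average, and the transition state is early. Along the reaction coordinate, along the path the bonds change in one stage.

Which partner gives electrons on the way to this point? Partner B has given up 0.09 e of charge at the transition state, and partner A has taken up 0.09 e of charge at the transition state.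

How high is the saddle point? The calculation places the step at a barrier of 21.9 kcal/mol in electronic energy above the separated molecules at ωB97M-V/def2-TZVP//B3LYP-D3(BJ)/def2-SVP in the gas phase. What does it cost to bend each partner into shape? The electronic distortion energy of partner B at B3LYP-D3(BJ)/def2-SVP in the gas phase, 10.3 kcal/mol, is smaller than that of partner A, 17.5 kcal/mol. Set against the attraction between the bent partners, the 17.5 kcal/mol of electronic energy to distort partner A, the 10.3 kcal/mol of electronic energy to distort partner B and the electronic interaction energy of -16.4 kcal/mol between them add up to the barrier of 11.4 kcal/mol in electronic energy above the separated molecules at B3LYP-D3(BJ)/def2-SVP in the gas phase.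

Where does the step end? The ring product closes the path with a reaction energy of -51.4 kcal/mol in electronic energy between the separate, relaxed molecules of the two sides at ωB97M-V/def2-TZVP//B3LYP-D3(BJ)/def2-SVP in the gas phase.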